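Question: how high is the barrier of the step `COC(=O)[C@H]1C[N:6]([Si:2](C)(C)C)[C:8]1=[O:1]>>COC(=O)[C@H]1C[N:6]=[C:8]1[O:1][Si:2](C)(C)C`, and where on the path does its transition state lie?

On seeing the structures, the forecaster thought that the trimethylsilyl group would stay on the molecule and slide across the amide linkage from N6 to O1. As drawn, from left to right, this step is a 1,3-shift of a silyl group from nitrogen to oxygen. The ring of the reactant `COC(=O)[C@H]1C[N:6]([Si:2](C)(C)C)[C:8]1=[O:1]` holds four atoms: the nitrogen, the carbonyl carbon, a carbon bearing the ester group and a methylene carbon. N6 bears the trimethylsilyl group and is bonded to the carbonyl carbon C8, which holds O1 by a double bond. The product `COC(=O)[C@H]1C[N:6]=[C:8]1[O:1][Si:2](C)(C)C` has a ring of four atoms as well. Its silyl group stands on O1, and N6 is joined to C8 by a double bond. So Si2-O1 forms and Si2-N6 breaks, while N6-C8 rises to a double bond and C8-O1 drops to a single bond.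

The forecaster pictured silicon as five-coordinate at the transition state. The forecaster reasoned that the stabilisation of the amide linkage would have to be disrupted on the way there. It argued that a carbon-nitrogen double bond in a ring of four atoms would make the product less favourable than the starting lactam. The step should therefore be uphill. The ester group should also lower the basicity of the carbonyl oxygen slightly and discourage the migration. The forecaster concluded that all these effects would add to the barrier.

For the transition state the forecaster expected silicon between N6 and O1 with both bonds stretched. It reasoned that an uphill step should give a transition state resembling the product. It thought that the bond to nitrogen would be on its way to breaking and that the bond to oxygen would already be largely formed. From this it concluded that Si2-O1 should be the shorter of the two distances and that the transition state should lie late on the path.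

Now to the computed path, and first to the height of the climb. For the energies that come next, the level is ωB97X-D/def2-SVP//B3LYP-D3(BJ)/def2-SVP in the gas phase and the energies are given in electronic energy, unless something else is named; a barrier is counted from the minimum at the reactant end of the path. Going from the reactant to the saddle point, the calculation finds a barrier of 40.6 kcal/mol in electronic energy above the minimum at the reactant end of the path at ωB97X-D/def2-SVP//B3LYP-D3(BJ)/def2-SVP in the gas phase. The blind forecast of 38.0 kcal/mol for the barrier in electronic energy above the minimum at the reactant end of the path at ωB97X-D/def2-SVP//B3LYP-D3(BJ)/def2-SVP in the gas phase was 2.6 kcal/mol too low. The step ends at the product, with a reaction energy in electronic energy between the minima at the two ends of the path at ωB97X-D/def2-SVP//B3LYP-D3(BJ)/def2-SVP in the gas phase that comes to 13.4 kcal/mol.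

How far apart are the atoms at the saddle point? The bond that breaks starts from Si2-N6 measuring 1.79 Å at the reactant end of the path, and the optimised structure then has Si2-N6 measuring 2.14 Å at the transition state. The forecast of 2.18 Å for Si2-N6 was 0.04 Å too long, which counts as a hit. At the other end of the path the calculation has Si2-O1 measuring 1.74 Å at the product end of the path, and the saddle point has Si2-O1 measuring 2.12 Å at the transition state. The forecast of 1.92 Å for Si2-O1 was 0.20 Å too short. This structure carries a single imaginary frequency of 276i cm-1. Of the stretching of the two forming and breaking bonds in the imaginary mode, Si2-O1 makes up 69%.

Which atoms and bonds carry the change at the saddle point is the next question. For what comes now, charges are IAO charges and bond orders are Wiberg bond orders in the IAO basis, at B3LYP-D3(BJ)/def2-SVP. The calculation assigns a charge of 1.20 e on Si2 at the reactant end of the path and a charge of 1.20 e on Si2 at the transition state. The atom that gives up the silyl group shows a charge of -0.46 e on N6 at the reactant end of the path and a charge of -0.41 e on N6 at the transition state. The atom that receives it shows a charge of -0.45 e on O1 at the reactant end of the path and a charge of -0.50 e on O1 at the transition state.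

The two bonds to silicon appear at the saddle point as Si2-O1 with a bond order of 0.34 and Si2-N6 with a bond order of 0.41. The two remaining bonds appear as N6-C8 with a bond order of 1.50 and C8-O1 with a bond order of 1.39. Along the path the bonds change in one stage, and along the path Si2-O1 and Si2-N6 change together. Si2-O1 stands at 50% of its change in bond order at the transition state, and Si2-N6 stands at 48% of its change in bond order. On average the two forming and breaking bonds stand at 49% of their change in bond order. As for the place of the transition state on the path, the blind forecast that the transition state would be late does not hold: the transition state is central.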